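The first reaction: `C[CH:8]=O.N[C:10](O)=[O:4]>>C[C:8](=O)[O:4][C@H:10](N)O`. The second reaction: `N=[C:9]=[O:1].O[C:6]#[CH:12]>>[H]/N=[C:9]1/[O:1][CH:12]=[C:6]1O`. Of the coupling of acetaldehyde with carbamic acid, where a hydrogen changes carbons, and the ring closure of isocyanic acid with ethynol, which has the higher barrier in electronic energy and in free energy, and by how much does the gap between them change from the one kind of energy to the other?

I take the first reaction apart. On the left stands acetaldehyde, `C[CH:8]=O`. C8 is its carbonyl carbon. C8 bears a methyl group, a doubly bonded oxygen and the hydrogen H8. Beside it stands carbamic acid, `N[C:10](O)=[O:4]`. C10 is its central carbon. C10 bears an amino group, a hydroxyl group and the doubly bonded oxygen O4. I mark those four atoms: C8, H8, C10, O4.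

Now the right side, `C[C:8](=O)[O:4][C@H:10](N)O`. I read it from the methyl end. The methyl group stands on C8. C8 keeps its doubly bonded oxygen. Its third neighbour is now O4, in the place of H8. O4 bridges C8 and C10. C10 carries the amino group, the hydroxyl group, O4 and the former H8. Those are four different groups, and the drawing marks C10 as a stereocentre.

So I write the changes down. C8-H8 breaks. H8-C10 forms. C8-O4 forms. C10-O4 drops to a single bond. H8 has moved from C8 to C10. At the transition state the reacting atoms form a ring of four atoms: C8, H8, C10 and O4. The drawn product has no such ring. It is an open chain, with C8 and C10 joined through O4. C8 began as an aldehyde carbon and ends as the carbonyl carbon of an ester. The carbonyl group at C10 is gone.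

On to the second reaction. Isocyanic acid is `N=[C:9]=[O:1]`. C9 is its central carbon, doubly bonded to the nitrogen on one side and to O1 on the other. That nitrogen bears a hydrogen. Ethynol is `O[C:6]#[CH:12]`. C6 bears the hydroxyl group. C12 bears a hydrogen. A triple bond joins C6 and C12.

The right side is `[H]/N=[C:9]1/[O:1][CH:12]=[C:6]1O`. I walk round the ring: C9, O1, C12, C6, and back to C9. That ring has four atoms. C9 keeps its double bond to the nitrogen, now outside the ring. C6 keeps its hydroxyl group. C12 keeps its hydrogen.

I write these changes down too. C6-C9 forms. C12-O1 forms. C9-O1 drops to a single bond. C6-C12 drops to a double bond. No bond on this drawing breaks. Every atom stays bonded to the neighbours it started with and picks up one new link or none. At the transition state the reacting atoms form a ring of four atoms: C6, C9, O1 and C12. Here the drawn product keeps that ring.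

Now I hold the two drawings next to each other. In each reaction two bonds form. In each, a carbon-oxygen double bond of a starting molecule ends as a single bond. In each, a ring of four reacting atoms stands at the transition state. Each also carries a hydroxyl group and a nitrogen that stay off the list of changing bonds. Then the contrasts. The first reaction breaks a bond to hydrogen, and its reacting ring has a hydrogen as a member. The reacting ring of the second reaction is all heavy atoms. The first product is an open chain with a new stereocentre. The second product is a small ring with a double bond inside it and another outside it.

Side by side on the page, in the first reaction a hydrogen is among the atoms whose bonds form or break, in the second reaction none is; both start from two molecules and end as one; the two are paired because their electronic barriers lie within 5.0 kcal/mol, their heavy atoms within three, they share no molecule and are not of one class.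

The level is ωB97M-V/def2-TZVP on geometries from B3LYP-D3(BJ)/def2-SVP in the gas phase throughout; each barrier is counted from the separated molecules. A frequency calculation at B3LYP-D3(BJ)/def2-SVP gives the zero-point and thermal terms; the temperature is 298.15 K.

The first reaction's barrier in kcal/mol: electronic energy 55.3; with zero-point energy 55.3; enthalpy 54.1; free energy (harmonic, 1 atm) 68.1; free energy (low modes after Grimme, 1 M) 66.3.

The second reaction's barrier in kcal/mol: electronic energy 58.4; with zero-point energy 59.2; enthalpy 58.1; free energy (harmonic, 1 atm) 69.7; free energy (low modes after Grimme, 1 M) 67.9.

From 1 atm to 1 M both free-energy barriers fall by 1.9 kcal/mol at 298.15 K (RT ln 24.46): in each reaction two molecules become one saddle point. What is left of the last step once the standard state is set aside, about 0.0 in the first reaction and about +0.1 kcal/mol in the second, is the low modes' treatment after Grimme.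

In electronic energy the second reaction's barrier is the higher by 3.1 kcal/mol, in free energy (low modes after Grimme, 1 M) by 1.6 kcal/mol: the gap has shrunk by 1.5 kcal/mol. Zero-point energy changes the first reaction's barrier less the second's by -0.8, the step to enthalpy by -0.1, the step to free energy by +2.4 and the last step by 0.0 kcal/mol; a plus raises the first reaction's barrier against the second's. The largest of the four parts is that of the step to free energy; among pairs of this kind (a hydrogen at the changing bonds in one reaction alone; both from two molecules to one) chosen as this one is, computed alike, in which one step leads at all, it is that step in 42 of every 100; what the step to free energy gives, zero-point energy takes back in part. Going from enthalpy to free energy (harmonic, 1 atm) moves the first reaction's barrier by +14.0 and the second reaction's by +11.6 kcal/mol: the first reaction's step is the higher by 2.4 kcal/mol. Of the first reaction's step of +14.0 kcal/mol from enthalpy to free energy (harmonic, 1 atm), translation gives +10.6, rotation +5.3, the vibrations -1.9 kcal/mol. The second reaction's step from enthalpy to free energy (harmonic, 1 atm), +11.6 kcal/mol, by its parts: +10.5 from translation, +3.5 from rotation, -2.4 kcal/mol from vibrations. Of the two parts of this step, only in the motion of whole molecules (translation and rotation) do the two reactions differ by more than 0.5 kcal/mol: by 1.9 kcal/mol; not in the vibrations; in 82 of 100 pairs of this kind in which this step leads the larger of the two differences comes from the motion of whole molecules. In this pair, as in 67 of 100 of its kind, the lower zero-point step is that of the reaction with a hydrogen among the atoms whose bonds form or break; here every pair of the kind is counted, whichever step leads, and only the two zero-point steps are compared.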